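Start with what sits on the reacting atoms. The three-atom partner is `C/[N+:7]([CH2-:6])=[CH:1]/C#N`. Its nitrogen N7 carries a methyl group and a formal positive charge. On one side N7 holds C6, a bare methylene end drawn with the negative charge. On the other side it holds C1, which bears one hydrogen and the cyano group. The second partner is `COC[CH:4]=[CH2:9]`. Its double bond runs from C9, an unsubstituted methylene end, to C4, which carries the methoxymethyl side chain.

The product is `COC[C@H:4]1[CH2:6][N:7](C)[C@@H:1](C#N)[CH2:9]1`, a saturated five-membered ring with one nitrogen in it. Two bonds form: C1-C9 closes between the cyano-bearing carbon and the free alkene end, and C6-C4 closes between the methylene end and the substituted alkene carbon. The alkene bond C9-C4 drops to a single bond, and so does N7-C1. The ring therefore holds the cyano group and the methoxymethyl group on two carbons that are separated by C9. The saddle point treated here is the exo one.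

Three things are open. How high is the climb? Where on the path does the transition state lie? And where do the two carbon-carbon contacts stand at each end of the stretch in which the bonds change?

Two conventions come in before any number. For the energies, unless something else is named, an energy here is an electronic energy at B3LYP-D3(BJ)/def2-SVP in the gas phase, and a barrier is counted from the complex of the two partners. For the bonds, the bond orders are of Wiberg's kind, in the IAO basis.

Now walk the path from the reactant end, and look at the two gaps that have to close, the one at the cyano-bearing carbon and the one at the methylene end. In the calculation, 4% into the stretch of the path in which the bonds change, the electronic energy at B3LYP-D3(BJ)/def2-SVP in the gas phase stands at 3.5 kcal/mol above the complex of the two partners; C1-C9 is 2.84 Å long (bond order 0.07), C6-C4 is 2.76 Å long (0.07).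

The next thing to ask about is the top of the hill. The computed path shows a barrier of 7.2 kcal/mol in electronic energy above the complex of the two partners at B3LYP-D3(BJ)/def2-SVP in the gas phase. A single-point energy on the same geometry gives a barrier of 7.8 kcal/mol in electronic energy above the complex of the two partners at ωB97M-V/def2-TZVP//B3LYP-D3(BJ)/def2-SVP in the gas phase.

Where does that top lie? According to the calculation, the transition state comes at 39% of the stretch of the path in which the bonds change. Going by the bonds themselves, judged by how far the bond changes have come, the transition state is early.

Do the changes come in separate episodes? The profile has this to say: along the path the bonds change in one stage. Each new bond has its own midpoint on the path. For the bond at the cyano-bearing carbon, C1-C9 reaches half of its change at 58% of the stretch of the path in which the bonds change. For the bond at the methylene end, C6-C4 reaches half of its change at 51% of that stretch.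

What remains is the product side of the hill. The same two distances are the thing to watch there, along with the energy relative to the starting complex. In the optimised path, 73% into the stretch of the path in which the bonds change, the electronic energy at B3LYP-D3(BJ)/def2-SVP in the gas phase stands at 9.5 kcal/mol below the complex of the two partners; C1-C9 is 2.10 Å long (bond order 0.67), C6-C4 is 1.86 Å long (0.79).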